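Two bonds have to be made in `C=CC[N:2]=[N+:3]=[N-:4].C[C:1](C)=[CH2:8]>>C=CC[N:2]1[N:3]=[N:4][CH2:8][C:1]1(C)C`: N2-C1 and N4-C8 are the new bonds. None has to be broken. As drawn, from left to right, this step is a 1,3-dipolar cycloaddition of an azide to an alkene. One reactant is allyl azide, whose three nitrogens form the chain N2, N3, N4, with the allyl group on N2, a formal positive charge on N3 and a formal negative charge on N4. The other is isobutene, in which a double bond joins C1, bearing two methyl groups, to C8, a methylene end. The substituted nitrogen N2 bonds to the substituted carbon C1, and the bare terminal nitrogen N4 bonds to the methylene end. C1-C8 drops to a single bond. N2-N3 drops to a single bond. The product is a neutral triazoline, a five-membered ring whose one double bond joins N3 to N4; the allyl group stays on N2, and the two methyl groups stay on C1. One level serves throughout, B3LYP-D3(BJ)/def2-SVP, and the energies are electronic; the structures are the gas-phase ones throughout, and a solvent model is laid on them in single-point calculations; each barrier stands above the separated molecules. For this step a barrier of 14.8 kcal/mol in a conductor-like polarizable continuum model of acetonitrile stands beside one of 13.4 kcal/mol in the SMD (solvation model based on density) continuum model of acetonitrile; the shift with the change of model is -1.4 kcal/mol. Taking the 647 counted steps of the class together, the median of the shifts is -1.4 kcal/mol, and -1.7 kcal/mol to -1.0 kcal/mol is the span of eight in ten; this step is one of the counted; it lies within that span. Turning to a further step of this class, take 1.4 kcal/mol off its barrier in the conductor-like model of acetonitrile to estimate the one in the SMD model of acetonitrile, in most cases within 0.4 kcal/mol (so far does the span reach from its median); the margin takes up the spread of the shift: how near a continuum model comes to a real solvent is another matter. For the step at hand, 14.8 kcal/mol less 1.4 kcal/mol gives 13.4 kcal/mol, the very value computed in the SMD model of acetonitrile, to the tenth; with nothing taken off the gap would be 1.4 kcal/mol.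

How often such an estimate holds was counted on some computed cases of the class; for further cases it may hold less often.

On the same geometries the more reliable ωB97M-V/def2-TZVP puts this step's gas-phase barrier 7.0 kcal/mol higher than B3LYP-D3(BJ)/def2-SVP does.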